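Here is the structure on our board: `O=C(Nc1ccc(Cl)cc1Cl)c1n[n:7][n:6](-[c:8]2[c:1]([CH3:4])ccc[cH:3]2)[c:9]1[NH2:2]`. We begin at the far end, the benzene ring with two chlorine atoms, step through the amide nitrogen to the carbonyl carbon, and land on the five-membered triazole ring, whose three nitrogens run in a row up to N6. From N6 a single bond reaches C8 of a second benzene ring, the one with a methyl group on C1. Both energies and geometries were computed with OrbMol v2, a neural network potential. Start and end carry the same drawing, with no bond made or broken, and N6-C8 is the one bond we turn. The motion is a biaryl-type turn through the plane. Next to the axis, C1 bears a methyl group, C3 bears a hydrogen, C9 bears an amino group and N7 is bare. In the flat form C9 lines up with C3, and N7 with C1. A second flat form, C9 beside C1, was left out.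

The forecaster, who saw only the drawing and the motion, judged this passage the gentler of the two, as it paired a large group with a small partner on each side. The methyl hydrogens pressing against the lone pair of N7 seemed a soft contact, perhaps even slightly attractive, whereas the amino hydrogen H2 meeting H3 looked like the real collision, only partly relieved by the wide exterior angles of the five-membered ring. The amino group could tilt or pyramidalise and both rings could splay outward, which reduced the strain without removing it, and some conjugation regained in the flat form offset a little of the cost. For the starting geometry, the forecaster reasoned that the flanking groups pushed the rings toward perpendicular, with weak conjugation and the contact of the amino hydrogens with the benzene face holding the twist somewhat short of that. The barrier estimate then came from adding a modest methyl-to-nitrogen cost to a larger amino-to-hydrogen cost and subtracting relaxation and conjugation gain.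

Now we put the calculation beside that reasoning. At the top the angle between the two ring planes comes to 8°; it is about 65° at the outset and about 80° at the finish. The forecast of 76° for the twist at the start was about 11° too wide. The torsion angle C9-N6-C8-C1 is 171° at the top. We label the contacts across the bond: H2 rides on the amino group at C9, H3 sits on C3, and H4 belongs to the methyl group on C1. Where C9 passes C3, H2···H3 closes to 1.83 Å at the top, and where N7 passes C1, the nearest approach is N7···H4 at 2.49 Å. The potential aims to copy ωB97M-V/def2-TZVPD. N6-C8 reads 1.44 Å at the top, against 1.43 Å at the outset and 1.43 Å at the finish. The angle C9-N6-C8 is 128° at the outset, 132° at the top and 127° at the finish. We turn to the energies. Barriers count from the first minimum, in gas-phase electronic energy, unless noted. The turn costs us a barrier of 9.6 kcal/mol in electronic energy, and we write 11.5 kcal/mol as the free energy of activation at 298 K (Grimme's treatment of low modes) beside it. The path was followed from one starting conformer. End minus start is 0.1 kcal/mol in electronic energy, too little to call one the lower. In free energy at 298 K the end lies at -0.4 kcal/mol against the start. The forecast of 7.0 kcal/mol for the barrier in electronic energy lay 2.6 kcal/mol too low.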